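`c1([C@H]2[C@H]([OH:15])[C@@H]([OH:8])[C@H]([C@H](CO)O2)O)[c:3]([OH:9])[c:7](-[c:6]2[n:12]([CH2:4]CO)n[cH:13][c:10]2-[c:11]2ccc([OH:2])c[cH:14]2)[cH:1]cc1[OH:16]`

The part that moves is the C6-C7 bond, the single link between the pyrazole and the phenol ring of this sugar-bearing compound: `c1([C@H]2[C@H]([OH:15])[C@@H]([OH:8])[C@H]([C@H](CO)O2)O)[c:3]([OH:9])[c:7](-[c:6]2[n:12]([CH2:4]CO)n[cH:13][c:10]2-[c:11]2ccc([OH:2])c[cH:14]2)[cH:1]cc1[OH:16]`. A sugar ring hangs from the carbon beside C3, and a hydroxyethyl chain runs out from the pyrazole. No bond forms or breaks: this is a turn around the bond linking two aromatic rings, by way of the flat form. Around C6-C7, C10 bears an aryl ring, N12 bears a methylene carbon, C1 bears a hydrogen and C3 bears a hydroxy group. A neural network potential named OrbMol v2 produced both energies and geometries. Going through the plane brings N12 past C1 and C10 past C3.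

The forecaster reasoned that the rings rested far from coplanar, clear of the groups flanking the bond, with the hydroxyl on C3 perhaps donating weakly to a neighbouring pi cloud. In the flat passage, the forecaster judged the chain against the small H1 a moderate contact, one the flexible chain could relieve by turning out of the plane. The forecaster took O9 against the aryl group as the harder contact, and pictured that aryl ring standing almost perpendicular to the pyrazole to present its face to O9. The forecaster also noted that the sugar-bearing carbon buttressed O9 and kept it from splaying. The outward-opening exterior angles of the pyrazole seemed to promise a lower barrier than in a comparable biphenyl, and the forecaster saw little repayment from conjugation in the flat form. Any hydrogen bond lost from the start seemed a slight added cost, while bending at C6 and C7 seemed able to absorb some of the strain.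

Here is what the calculation found. The potential was built to copy ωB97M-V in def2-TZVPD. The twist about C6-C7 reads 5° at the saddle, against about 60° before the turn and about 60° after the turn. For the twist at the start the forecast stood at 70°, about 10° too wide. The torsion N12-C6-C7-C3 is 175° in the transition structure. At the saddle point the angle C6-C7-C3 comes to 122°; it is 119° before the turn and 119° after the turn.

Now look around the bond. On the edge where N12 faces C1, the closest contact at the transition state is H4···H1 at 1.83 Å. On the edge where C10 faces C3, the closest contact at the saddle point is C11···O9 at 2.54 Å. C10-C11 turns as well on the way.

The sugar hydroxyls carry H8 and H15, while O2 sits on the far aryl ring and O16 on the phenol ring. The distance H8···O2 is 2.1 Å before the turn, 3.6 Å in the transition structure and 8.4 Å after the turn. The contact H15···O16 is 2.2 Å before the turn, 3.3 Å in the transition structure and 2.1 Å after the turn.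

Gas-phase electronic energy is meant, counted from the starting minimum, except where stated. The turn costs a barrier of 19.4 kcal/mol in electronic energy. The barrier rests on a single initial conformer. The guess for the barrier in electronic energy, 19.0 kcal/mol, was 0.4 kcal/mol too low. Counted from the start, the final form is 2.0 kcal/mol higher in electronic energy. In free energy at 298 K the end lies at 1.1 kcal/mol against the start. The saddle point sits at 19.6 kcal/mol as the free energy of activation at 298 K (Grimme's treatment of low modes). The final form faces a barrier of 17.4 kcal/mol in electronic energy for the way back. The passage with N12 facing C3 was not computed.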